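The forecaster had the drawn structures and the bonds that change, and it had no number from the calculation. The drawing runs `CC(C)/[CH:1]=[N+:6](/C)[CH2-:5].CS[C:3]#[CH:2]>>CS[C:3]1=[CH:2][CH2:5][N:6](C)[C@H:1]1C(C)C`. The step drawn here, read from left to right, is a 1,3-dipolar cycloaddition of an azomethine ylide to an alkyne. Partner A is `[CH2-:5]/[N+:6](C)=[CH:1]\C(C)C`, which bears C1, C5 and N6, and partner B is `[CH:2]#[C:3]SC`, which bears C2 and C3.

Read the way a synthetic chemist reads a scheme, partner A is a chain of three atoms. C1 carries the isopropyl group and a hydrogen, N6 carries a methyl group and a formal plus charge, and C5 is a methylene end with a formal minus charge. Partner B is a terminal alkyne: C2 carries the hydrogen and C3 carries the methylthio group. Two bonds form, C1-C3 and C5-C2, and a five-membered ring closes through C1, N6, C5, C2 and C3. C1-N6 drops to a single bond, and in the product C3 and C2 remain joined by the ring's double bond.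

From these structures the forecaster reasoned that partner A would carry no stabilising acceptor group at either end. It expected an electron-rich dipole that would react mainly through its own filled orbital, with the alkyne as the acceptor. The forecaster argued that a partner of this kind would add to the alkyne readily. It reasoned that gaining two new bonds would make the step strongly downhill, and that this would push the transition state toward the reactant side. It also thought that dispersion between the isopropyl and methylthio groups would trim the barrier and favour a loosely bound geometry. The forecaster concluded that the transition state should be early.

For the two contacts, the forecaster expected the ends to differ sharply. It pictured C5 as the open end that would hold most of the negative charge. It expected C5 to attack C2, reasoning mistakenly that C2 should be the better acceptor site because it would lie remote from the sulfur; donation from sulfur in fact makes that far carbon the nucleophilic end of the alkyne. The forecaster reasoned that C1 would have the harder approach, since on the same mistaken view the lone pairs on sulfur would feed electron density into C3 rather than C2, and since the isopropyl and methylthio groups should get in each other's way. It concluded that C5-C2 would be the shorter contact at the transition state and that C1-C3 would stay long and weakly engaged.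

How high is the climb from the partners to the saddle point? What follows is electronic energy at B3LYP-D3(BJ)/def2-TZVP on geometries from B3LYP-D3(BJ)/def2-SVP in the gas phase, with each barrier counted from the separated molecules, wherever nothing else is named. The calculation gives a barrier of 2.7 kcal/mol in electronic energy above the complex of the two partners at B3LYP-D3(BJ)/def2-TZVP//B3LYP-D3(BJ)/def2-SVP in the gas phase. The same saddle point also carries a barrier of -3.9 kcal/mol in electronic energy above the separated molecules at B3LYP-D3(BJ)/def2-TZVP//B3LYP-D3(BJ)/def2-SVP in the gas phase. The blind forecast of 8.0 kcal/mol for the barrier in electronic energy above the separated molecules at B3LYP-D3(BJ)/def2-TZVP//B3LYP-D3(BJ)/def2-SVP in the gas phase was 11.9 kcal/mol too high. The separated molecules first bind to a complex that lies 6.6 kcal/mol below them; the saddle point lies above that complex and below the separated molecules: hence the minus sign.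

Once the ring has closed, the whole step comes to a reaction energy that comes to -80.1 kcal/mol in electronic energy between the separate, relaxed molecules of the two sides at B3LYP-D3(BJ)/def2-TZVP//B3LYP-D3(BJ)/def2-SVP in the gas phase. The path runs in one stage, with a single imaginary frequency of 232i cm-1 at the saddle point. The orbitals of the separate partners include the HOMO of partner A at -4.1 eV at B3LYP-D3(BJ)/def2-SVP and the LUMO of partner B at -0.1 eV at B3LYP-D3(BJ)/def2-SVP. Across the pair, the gap from the HOMO of partner A to the LUMO of partner B at B3LYP-D3(BJ)/def2-SVP, 4.0 eV, is smaller than the gap from the HOMO of partner B to the LUMO of partner A at B3LYP-D3(BJ)/def2-SVP, 6.2 eV.

Where do the two contacts stand at the saddle point? On the isopropyl side of the ring, the optimised structure has C1-C3 at 2.67 Å at the transition state. The forecast of 2.60 Å for C1-C3 was 0.07 Å too short, which counts as a hit. The methylene side shows C5-C2 at 2.46 Å. The forecast of 2.25 Å for C5-C2 was 0.21 Å too short. At the other end of the path, the two ring bonds stand at C1-C3 at 1.53 Å at the product end of the path and C5-C2 at 1.51 Å. In the motion across the saddle point, C1-C3 makes up 28% of the stretching of the two forming bonds in the imaginary mode, and C5-C2 makes up 72% of the stretching of the two forming bonds in the imaginary mode.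

How far have the bonds come at that point? The charges are IAO charges and the bond orders are of Wiberg's kind, in the IAO basis, at B3LYP-D3(BJ)/def2-SVP. The two new bonds show a C1-C3 bond order of 0.15 at the transition state and a C5-C2 bond order of 0.22. The bonds of the old framework show a C1-N6 bond order of 1.36, a C5-N6 bond order of 1.32 and a C3-C2 bond order of 2.57. Between the partners, partner A has given up 0.18 e of charge at the transition state, and partner B has taken up 0.18 e of charge at the transition state. C1-C3 has covered 12% of the way to its product bond order at the transition state, and C5-C2 has covered 18% of the way to its product bond order. On average the two forming bonds stand at 15% of their change in bond order, with a synchronicity of 0.81 at the transition state. The blind forecast that the transition state would be early holds: the saddle point is early.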